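`[CH:7]#[CH:4].Clc1ccccc1[S:3][OH:9]`

Reacting atoms first. S3 carries the hydroxyl oxygen O9 and a benzene ring, and that ring has a chlorine on the carbon next to the one holding S3. O9 is bonded to S3 and to H9. On the other partner, C4 and C7 are the two ends of the alkyne, each with one hydrogen of its own and no other group. The step as drawn: `[CH:7]#[CH:4].Clc1ccccc1[S:3][OH:9]>>Clc1ccccc1[S@@:3]([CH:4]=[CH2:7])=[O:9]`. The step drawn here, read from left to right, is a syn addition of a sulfenic acid to an alkyne over five centres, giving the vinyl sulfoxide.

Now the bonds. O9-H9 breaks. C7-H9 forms with that same hydrogen, which leaves C7 bearing two hydrogens. C4-S3 forms at the other alkyne end, which leaves C4 bearing S3 and its own hydrogen, and S3 bearing three groups: C4, O9 and the ring. C7-C4 is drawn triple in the alkyne and double in the product. The sulfur-oxygen link, single in the acid, is drawn double in the product, where O9 bears no hydrogen. S3 is drawn with a defined configuration in the product.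

B3LYP-D3(BJ)/def2-SVP for energies, geometries and harmonic frequencies alike, ideal gases at 298.15 K and 1 atm each; in this class two molecules meet at the saddle point, and barriers count from the separated molecules. To reach a free energy of activation the electronic barrier is corrected for zero-point energy, for thermal enthalpy and, through minus the temperature times its change, for entropy. The correction of +8.8 kcal/mol carries this step's electronic barrier, 7.3 kcal/mol, to the barrier in free energy, 16.1 kcal/mol. +11.1 kcal/mol is the entropy term by itself: where two molecules moved and turned freely, one unit does so at the saddle point, and the rest has become vibration. In the 338 steps counted for this class the median correction is +10.7 kcal/mol, four in five from +9.4 kcal/mol to +12.2 kcal/mol; this step's correction lies under that range. For a further step of the class: its electronic barrier plus 10.7 kcal/mol, margin 1.5 kcal/mol: enough in at least four of five counted steps. This step's own sum, 18.0 kcal/mol, misses the computed 16.1 kcal/mol by 1.9 kcal/mol: outside the margin.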